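`C1OC[C@@H:6]([CH2:9][OH:5])[CH2:1]1`

Take H5-H1, C1-H1, C9-C6 and O5-H5, the bonds to be made and broken here, and look at the step as drawn: `C1OC[C@@H:6]([CH2:9][OH:5])[CH2:1]1>>C1OC[CH:6]=[CH:1]1.[H][H].[O:5]=[CH2:9]`. This step is classed by the bonds that change in it: a hydrogen-hydrogen bond forms, a carbon-carbon bond breaks, a carbon-hydrogen bond breaks, a hydrogen-oxygen bond breaks, a carbon-carbon single bond becomes a double bond and a carbon-oxygen single bond becomes a double bond; the other members are steps that start from one molecule, taken from two public data sets and computed anew, that share this pattern. Of a structure only the changing bonds, and which of them have an atom in common, decide on membership; 8 non-hydrogen atoms is the largest member's size.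

What is the reactant? It is a single molecule, a saturated five-membered ring of four carbons and one oxygen, with a hydroxymethyl group on ring carbon C6. C6 carries one hydrogen. Its ring neighbour C1 is a methylene carbon that holds H1 and one further hydrogen. Each of these two carbons is joined to an unlabelled ring methylene, and both of those methylenes are bonded to the ring oxygen. In the side chain, C9 is a methylene carbon bound to C6 and O5, and O5 carries H5.

Which bonds are lost? C1-H1 breaks on the ring, O5-H5 breaks in the hydroxyl group, and C9-C6 breaks between ring and side chain. What is new? H5-H1 forms, giving molecular hydrogen. C6-C1 rises to a double bond, and C6 and C1 each now bear one hydrogen in the ring. O5-C9 rises to a double bond, and the side chain is now a separate molecule, formaldehyde. At the saddle point the reacting atoms O5, H5, H1, C1, C6 and C9 form a ring of six atoms.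

The two barriers told here count from the minimum at the reactant end of the path; in this class one molecule passes through the saddle point; all at B3LYP-D3(BJ)/def2-SVP in the gas phase, the geometries and harmonic frequencies too. A barrier with zero-point energy is the electronic barrier plus the change in the energy that vibrations retain at absolute zero. With zero-point energy the barrier of this step reads 73.7 kcal/mol, in electronic energy 81.2 kcal/mol: they differ by the correction, -7.5 kcal/mol. Four in five of 41 counted steps of the class show a correction from -8.4 kcal/mol to -6.2 kcal/mol, median -7.3 kcal/mol; this step's correction lies inside that range. An estimate for a further step of the class: its electronic barrier with 7.3 kcal/mol taken off, give or take 1.1 kcal/mol; at least four counted steps in five bear that out. Tried on this step: 81.2 kcal/mol with 7.3 kcal/mol taken off comes to 73.9 kcal/mol; the calculation gives 73.7 kcal/mol: 0.2 kcal/mol off, inside the margin. B3LYP-D3(BJ)/def2-SVP puts this step's electronic barrier too low: on the same geometries ωB97M-V/def2-TZVP gives 90.7 kcal/mol.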